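Two bonds have to break in `CC(C)(C)[C:7]1=[CH:6][CH2:9][O:5][C:4](=O)[CH2:8]1`: C8-C4 and C9-O5. The bonds to be made come from links that are already there. C8-C7 rises to a double bond, C6-C9 rises to a double bond and O5-C4 rises to a double bond, while C7-C6 drops to a single bond.

Which atoms end up where? The six-membered ring runs C7, C6, C9, O5, C4, C8 and back to C7, with the tert-butyl group on C7 and the carbonyl oxygen on C4. C4, O5 and the carbonyl oxygen leave as `O=C=O`. C8, C7, C6 and C9 stay as the chain of the diene `[CH2:9]=[CH:6][C:7](=[CH2:8])C(C)(C)C`, with the tert-butyl group still on C7.

The step drawn here, read from left to right, is a retro-hetero-Diels-Alder loss of carbon dioxide from a 3,6-dihydro-2-pyranone to a diene.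

On which geometries do the energies stand? The saddle point and the minima on both sides were optimised at B3LYP-D3(BJ)/def2-SVP. Both M06-2X/6-311+G(d,p) and PBE0-D3(BJ)/def2-TZVP enter as single points on those geometries.

That leaves three open questions. What does each of the other two levels do to the barrier? How high is the barrier at each level? And how far apart do the two sides of the step lie?

What follows is electronic energy at B3LYP-D3(BJ)/def2-SVP in the gas phase wherever nothing else is named, with each barrier counted from the reactant at its lowest located minimum.

Take the levels one at a time, beginning with the shifts. Going from B3LYP-D3(BJ)/def2-SVP to M06-2X/6-311+G(d,p)//B3LYP-D3(BJ)/def2-SVP, in electronic energy in the gas phase, raises the barrier, counted from the reactant at its lowest located minimum, by 5.9 kcal/mol.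

And the remaining single-point level? Going from B3LYP-D3(BJ)/def2-SVP to PBE0-D3(BJ)/def2-TZVP//B3LYP-D3(BJ)/def2-SVP, in electronic energy in the gas phase, raises the barrier, counted from the reactant at its lowest located minimum, by 3.0 kcal/mol.

How high, then, is the saddle point above the ring? On the geometries optimised at B3LYP-D3(BJ)/def2-SVP, the saddle point's and those of the minima on both sides, the barrier in electronic energy above the reactant at its lowest located minimum in the gas phase comes to 38.3 kcal/mol at B3LYP-D3(BJ)/def2-SVP, 44.3 kcal/mol at M06-2X/6-311+G(d,p) and 41.3 kcal/mol at PBE0-D3(BJ)/def2-TZVP.

The last question concerns the two ends of the step: the ring on one side, the diene and the departing molecule on the other. For `CC(C)(C)C1=CCOC(=O)C1` against `C=CC(=C)C(C)(C)C` and `O=C=O`, the calculation has a reaction energy in electronic energy between the separate, relaxed molecules of the two sides at B3LYP-D3(BJ)/def2-SVP in the gas phase that comes to 6.8 kcal/mol.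

Next stands a reaction energy in electronic energy between the separate, relaxed molecules of the two sides at M06-2X/6-311+G(d,p)//B3LYP-D3(BJ)/def2-SVP in the gas phase that comes to 5.9 kcal/mol.

Then comes a reaction energy in electronic energy between the separate, relaxed molecules of the two sides at PBE0-D3(BJ)/def2-TZVP//B3LYP-D3(BJ)/def2-SVP in the gas phase that comes to 9.1 kcal/mol.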